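`CO[c:8]1o[cH:1][cH:2][cH:6]1.C/[N:3]=[CH:9]/c1ccncc1`

Two new bonds have to be made here, C1-C9 and C8-N3, in the step `CO[c:8]1o[cH:1][cH:2][cH:6]1.C/[N:3]=[CH:9]/c1ccncc1>>CO[C@@:8]12O[C@@H:1]([CH:2]=[CH:6]1)[C@H:9](c1ccncc1)[N:3]2C`. As drawn, no bond breaks outright. In the furan ring of `CO[c:8]1[cH:6][cH:2][cH:1]o1`, C1-C2 drops to a single bond, C6-C8 drops to a single bond and C2-C6 rises to a double bond. In the imine `C/[N:3]=[CH:9]/c1ccncc1`, C9-N3 drops to a single bond. The step drawn here, read from left to right, is a hetero-Diels-Alder reaction of a diene with a heterodienophile.

C8 carries the methoxy group and sits next to the ring oxygen; C1 is the other carbon on that oxygen. N3 carries a methyl group and C9 a pyridine ring. In the product, three links join C1 and C8: the ring oxygen, the pair C2 and C6, and the pair C9 and N3.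

How high is the barrier to making both new bonds? How far does that number differ from one level to the next? And on which side of zero does the reaction energy lie at each level?

The saddle point and the minima on both sides were optimised at B3LYP-D3(BJ)/def2-SVP, and every other level here is a single point on those structures. At the saddle point the reacting atoms form a ring of six atoms, and the shape is exo. The setting, unless another is named: electronic energy, B3LYP-D3(BJ)/def2-SVP, the gas phase, with a barrier measured from the separated molecules.

Take the shifts in turn. For a start, with B3LYP-D3(BJ)/def2-SVP as the reference, B3LYP/6-31G(d)//B3LYP-D3(BJ)/def2-SVP gives a barrier, counted from the separated molecules, that is 11.0 kcal/mol higher, in electronic energy in the gas phase. The next level keeps that basis set. Here, with B3LYP-D3(BJ)/def2-SVP as the reference, B3LYP-D3(BJ)/6-31G(d)//B3LYP-D3(BJ)/def2-SVP moves the barrier, counted from the separated molecules, by no more than 0.2 kcal/mol, in electronic energy in the gas phase: the two values count as about the same. The final level differs from the geometry's level in the basis set alone. For this one, with B3LYP-D3(BJ)/def2-SVP as the reference, B3LYP-D3(BJ)/def2-TZVP//B3LYP-D3(BJ)/def2-SVP gives a barrier, counted from the separated molecules, that is 5.0 kcal/mol higher, in electronic energy in the gas phase.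

Now the barriers themselves, in that order of levels, with the geometry's level in front. What does it cost to bring C1 to C9 and C8 to N3? Keeping the structures of the saddle point and of the minima on both sides as B3LYP-D3(BJ)/def2-SVP gave them, the barrier in electronic energy above the separated molecules in the gas phase is 17.4 kcal/mol at B3LYP-D3(BJ)/def2-SVP, 28.4 kcal/mol at B3LYP/6-31G(d), 17.2 kcal/mol at B3LYP-D3(BJ)/6-31G(d) and 22.4 kcal/mol at B3LYP-D3(BJ)/def2-TZVP.

Now the bridged product `CO[C@]12C=C[C@H](O1)[C@H](c1ccncc1)N2C` against the two separate starting molecules. For this pair of sides the calculation has a reaction energy that comes to -4.8 kcal/mol in electronic energy between the separate, relaxed molecules of the two sides at B3LYP-D3(BJ)/def2-SVP in the gas phase. From the same structures comes a reaction energy that comes to 5.5 kcal/mol in electronic energy between the separate, relaxed molecules of the two sides at B3LYP/6-31G(d)//B3LYP-D3(BJ)/def2-SVP in the gas phase. Next stands a reaction energy that comes to -5.4 kcal/mol in electronic energy between the separate, relaxed molecules of the two sides at B3LYP-D3(BJ)/6-31G(d)//B3LYP-D3(BJ)/def2-SVP in the gas phase. The fourth level gives a reaction energy that comes to 1.1 kcal/mol in electronic energy between the separate, relaxed molecules of the two sides at B3LYP-D3(BJ)/def2-TZVP//B3LYP-D3(BJ)/def2-SVP in the gas phase. Outside that comparison, ωB97M-V/def2-TZVP, which benchmarks usually find more accurate, gives this step a barrier of 20.4 kcal/mol and a reaction energy of -9.4 kcal/mol on the same geometries. In electronic energy the step is therefore downhill, not uphill.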